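The drawing `N#Cc1ccc([S@:7]([CH2:3][CH:9]=[CH2:4])=[O:8])cc1>>N#Cc1ccc([S:7][O:8][CH2:4][CH:9]=[CH2:3])cc1` asks for one new bond, C4-O8, and the loss of one old bond, C3-S7. The step drawn here, read from left to right, is a [2,3]-sigmatropic rearrangement of an allylic sulfoxide or selenoxide (the Mislow-Evans type). The reactant is a sulfoxide. Its sulfur, S7, carries three groups as drawn: the oxygen O8 through a double bond, an allyl group through the methylene carbon C3, and a benzene ring that bears a cyano group para to sulfur. S7 is a stereocentre in this drawing. Along the allyl chain, C3 is joined by a single bond to the methine carbon C9, and C9 by a double bond to the terminal methylene carbon C4. The product is an allyl sulfenate ester. Its sulfur has two single bonds, one to the benzene ring and one to O8, and O8 is bonded to C4. S7-O8 drops to a single bond. C4-C9 drops to a single bond, and C9-C3 rises to a double bond. C3 is then the terminal methylene carbon of the allyl group, and C4 is the methylene carbon that carries oxygen. The drawing of the product shows no stereocentre at S7. A reaction energy is the difference between the reactant and the product, each at its lowest located minimum; electronic energies in the gas phase are used throughout; one set of geometries, optimised at B3LYP-D3(BJ)/def2-SVP, serves both levels. At B3LYP-D3(BJ)/def2-SVP this step's reaction energy is -11.1 kcal/mol; at B3LYP-D3(BJ)/def2-TZVP it is 0.4 kcal/mol, a shift of +11.5 kcal/mol; the reaction energy's sign turns between the two levels. Among the 139 steps counted for this class, the shift has its median at +11.6 kcal/mol; +6.5 kcal/mol to +13.0 kcal/mol holds eight of ten; among those counted, this step lies inside that span. As to a further step of the class, its reaction energy at B3LYP-D3(BJ)/def2-SVP plus 11.6 kcal/mol stands for the one at B3LYP-D3(BJ)/def2-TZVP, allowing 5.1 kcal/mol, that span's farthest reach from its median; the margin tells how well the one level can stand in for the other in this class, not how accurate either is. On this step: -11.1 kcal/mol plus 11.6 kcal/mol gives 0.5 kcal/mol; the calculation at B3LYP-D3(BJ)/def2-TZVP has 0.4 kcal/mol; the difference, 0.1 kcal/mol, is inside the margin.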